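Begin with what the drawings settle. In `C[C:8](=O)[NH:7][CH2:1]N` and `C[C:8](=O)[NH:7][CH2:1]CO` the carbonyl carbon C8 is bonded to N7, N7 is bonded to C1, and C1 carries H1 and one further group. That group is the whole difference: an amino group in the amino member, a hydroxymethyl group in the hydroxymethyl member. For the amino member the step is `C[C:8](=O)[NH:7][CH2:1]N>>[H]/[N:7]=[CH:1]\N.C[CH:8]=O`. In both members C1-H1 breaks, C8-H1 forms, N7-C8 breaks, and C1-N7 rises to a double bond. The reacting atoms C1, H1, C8 and N7 form a ring of four atoms at the transition state. The varied group stands directly on C1, one of these reacting atoms, and C8 lies two bonds away from C1 through N7.

What has to be known? How high is the barrier in each member, does the group on C1 alter it at all, and which bonds differ between the members at the transition state? The structures alone leave these questions open.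

The height comes from the calculation, and its terms need stating: unless something else is named, an energy here is an electronic energy at ωB97M-V/def2-TZVP on geometries from B3LYP-D3(BJ)/def2-SVP in the gas phase, and a barrier is counted from the minimum at the reactant end of the path. With that settled, going from the amino member to the hydroxymethyl member raises the barrier in electronic energy above the minimum at the reactant end of the path at ωB97M-V/def2-TZVP//B3LYP-D3(BJ)/def2-SVP in the gas phase by 20.8 kcal/mol, from 68.6 kcal/mol to 89.4 kcal/mol.

A barrier is one number for a whole step, and it names no bond. Each bond has to be examined in its turn, and for that, the bond orders are of Wiberg's kind, in the IAO basis, at B3LYP-D3(BJ)/def2-SVP.

The atom that carries the varied group also holds H1. What happens to C1-H1 and C8-H1 at the transition state in the two members? The two members are about the same in the share of its change in bond order that C8-H1 has made and the share of its change in bond order that C1-H1 has made, all at the transition state.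

N7 stands next to C1, and N7-C8 is the remaining bond that breaks. How far has it got in each member? The share of its change in bond order that N7-C8 has made at the transition state of the hydroxymethyl member, 56%, is larger than that at the transition state of the amino member, 31%.

Do the bonds within one member keep level with each other? Take the amino member on its own. At the transition state of the amino member, C8-H1 is further along than N7-C8, and C1-H1 is further along than N7-C8 at the transition state of the amino member. Now the hydroxymethyl member on its own: C8-H1 and N7-C8 are about equally far along at the transition state of the hydroxymethyl member.

One bond's share is a narrow basis. What of the three forming and breaking bonds as a group? The mean share of their change in bond order that the three forming and breaking bonds have made at the transition state of the hydroxymethyl member, 61%, is larger than that at the transition state of the amino member, 54%. And how evenly do the bonds change? The synchronicity at the transition state of the hydroxymethyl member, 0.94, is larger than that at the transition state of the amino member, 0.79.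

Where does each step end? The reaction energy in electronic energy between the minima at the two ends of the path at ωB97M-V/def2-TZVP//B3LYP-D3(BJ)/def2-SVP in the gas phase for the amino member, 20.2 kcal/mol, is lower than that for the hydroxymethyl member, 32.4 kcal/mol.

Does the barrier go along with the share of N7-C8 at the transition state?

In this pair the lower barrier in electronic energy above the minimum at the reactant end of the path at ωB97M-V/def2-TZVP//B3LYP-D3(BJ)/def2-SVP in the gas phase goes with the smaller share of its change in bond order that N7-C8 has made at the transition state.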